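`c1ccc([C:9]#[N+:5][CH2-:7])cc1.Fc1ccccc1[C:2]#[CH:8]`

Notes for later. One position varies in this series: the group on C2. Four groups are tried there: 2-fluorophenyl, 3-chlorophenyl, 4-pyridyl and 3-fluorophenyl. Everything else stays the same from member to member.

Start with one member as drawn, the 2-fluorophenyl one, with its labels: `c1ccc([C:9]#[N+:5][CH2-:7])cc1.Fc1ccccc1[C:2]#[CH:8]>>Fc1ccccc1[C:2]1=[CH:8][CH2:7][N:5]=[C:9]1c1ccccc1`. The reactant common to all four is `[CH2-:7][N+:5]#[C:9]c1ccccc1`. Reading it along the chain: a phenyl ring on C9, a triple bond from C9 to N5, then N5 bonded to C7, the methylene end. Formally N5 carries the plus charge and C7 the minus charge. The other reactant is a terminal alkyne with an aromatic ring on one end. C2 is the alkyne carbon that bears the ring, and C8 is the one that bears hydrogen.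

Two new bonds appear, C9-C2 and C7-C8, in the same step, and nothing is marked as breaking. The drawn product has a five-membered ring made of four carbons and one nitrogen. C2 and C8 are joined by a triple bond in the reactant and by a double bond in the product, and so are C9 and N5. The product keeps both aromatic rings, one on C9 and the varied one on C2.

Now what differs. The four alkynes are `[CH:8]#[C:2]c1ccccc1F`, `[CH:8]#[C:2]c1cccc(Cl)c1`, `[CH:8]#[C:2]c1ccncc1` and `[CH:8]#[C:2]c1cccc(F)c1`. In all four the varied ring is bonded directly to C2, a reacting atom, and the change sits inside that ring. Grouping as drawn: the 3-chlorophenyl and 3-fluorophenyl members both have a halogen with one ring carbon between the halogen-bearing carbon and the carbon bonded to C2. The 2-fluorophenyl member has its fluorine on the ring carbon directly next to the carbon bonded to C2. The 4-pyridyl member has no halogen at all; its ring holds a nitrogen straight across from the carbon bonded to C2.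

Open questions: how high is the climb for each member, and what else changes from member to member along with it?

Ground rules for the energies: barriers are counted from the separated molecules; unless something else is named they are given in electronic energy, in the gas phase, at ωB97M-V/def2-TZVP//B3LYP-D3(BJ)/def2-SVP.

For the member drawn above, the calculation gives a barrier for the 2-fluorophenyl member of 6.2 kcal/mol in electronic energy above the separated molecules at ωB97M-V/def2-TZVP//B3LYP-D3(BJ)/def2-SVP in the gas phase. Turning to a halogen member set beside the member with the ring nitrogen, the barrier in electronic energy above the separated molecules at ωB97M-V/def2-TZVP//B3LYP-D3(BJ)/def2-SVP in the gas phase for the 3-chlorophenyl member, 7.2 kcal/mol, and that for the 4-pyridyl member, 6.4 kcal/mol, are about the same. The remaining member comes out with a barrier for the 3-fluorophenyl member of 7.8 kcal/mol in electronic energy above the separated molecules at ωB97M-V/def2-TZVP//B3LYP-D3(BJ)/def2-SVP in the gas phase. Between them the four span a range of 1.6 kcal/mol between the lowest and the highest value of the barrier in electronic energy above the separated molecules at ωB97M-V/def2-TZVP//B3LYP-D3(BJ)/def2-SVP in the gas phase in the series.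

Now one other quantity at a time, beginning with the energy of the whole change. What does the reaction energy do across the members? In rising order of the reaction energy in electronic energy between the separate, relaxed molecules of the two sides at ωB97M-V/def2-TZVP//B3LYP-D3(BJ)/def2-SVP in the gas phase: the 2-fluorophenyl member, -95.8 kcal/mol, and the 4-pyridyl member, -95.8 kcal/mol, and the 3-chlorophenyl member, -95.5 kcal/mol, and the 3-fluorophenyl member, -95.4 kcal/mol, about the same.

Next, the saddle point itself. Ground rules for what comes now: by bond order is meant the Wiberg bond order in the IAO basis, by charge the IAO charge, at B3LYP-D3(BJ)/def2-SVP.

How far have the forming bonds come there? Overall, the transition state is early in all four members. In numbers, on average the two forming bonds stand at 18% of their change in bond order at the transition state of the 2-fluorophenyl member, and on average the two forming bonds stand at 18% of their change in bond order at the transition state of the 3-chlorophenyl member. For the other two, on average the two forming bonds stand at 17% of their change in bond order at the transition state of the 4-pyridyl member, and on average the two forming bonds stand at 18% of their change in bond order at the transition state of the 3-fluorophenyl member.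

How evenly do the bonds change? In rising order of the synchronicity at the transition state: the 3-chlorophenyl member, 0.65, and the 3-fluorophenyl member, 0.65, and the 4-pyridyl member, 0.65, about the same; the 2-fluorophenyl member, 0.74.

One quantity remains, the charge. The atom that carries the varied group is C2, and the atom it bonds to is C9, so these two are the ones to read across the members. On C9 the optimised saddle points have 0.10 e on C9 at the transition state of the 2-fluorophenyl member, 0.12 e on C9 at the transition state of the 3-chlorophenyl member and 0.11 e on C9 at the transition state of the 4-pyridyl member. The fourth member has 0.12 e on C9 at the transition state of the 3-fluorophenyl member. On C2 the same three members carry -0.06 e on C2 at the transition state of the 2-fluorophenyl member, -0.07 e on C2 at the transition state of the 3-chlorophenyl member and -0.07 e on C2 at the transition state of the 4-pyridyl member, and the fourth carries -0.07 e on C2 at the transition state of the 3-fluorophenyl member.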